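What happens when this bridged bicyclic ether gives up ethyne, and how high is the barrier for that step?

Start with what the drawing places on and next to the atoms that react: `C1COC([C:9]2=[CH:6][C@H:4]3O[C@@H:2]2[CH:7]=[CH:5]3)O1>>[CH:5]#[CH:7].C1COC([c:9]2[cH:2]o[cH:4][cH:6]2)O1`. C9 bears the only substituent, a dioxolane ring attached through the carbon that stands between its two oxygens. C6, its partner in the ring double bond, bears a hydrogen. C2 and C4 are the bridgehead carbons: each has one hydrogen, and each is bonded to the same bridging oxygen. C5 and C7 each carry a hydrogen and share the second double bond. The carbon skeleton is thus a six-membered ring, running C2, C9, C6, C4, C5, C7 and back to C2, with the oxygen spanning C2 and C4.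

Now read across to the product side. C2-C7 breaks and C4-C5 breaks. These are the two bonds that tie the C5 and C7 unit to the rest, so that unit leaves as ethyne, and the C5-C7 double bond becomes a triple bond. What stays behind is a five-membered ring of C2, C9, C6, C4 and the oxygen. For that ring to be a furan, the double bonds have to shift: C9-C6 drops to a single bond, C2-C9 rises to a double bond, and C6-C4 rises to a double bond. In the furan the dioxolane ring stands on C9, one carbon away from the ring oxygen.

How high, then, is the saddle point of this step?

Each number in a solvent rests on single points at the gas-phase geometries, in electronic energy at B3LYP-D3(BJ)/def2-SVP, and is set against the gas phase; the barrier is counted from the minimum at the reactant end of the path; up to 0.5 kcal/mol counts as about the same. The calculation finds a barrier of 36.6 kcal/mol in the gas phase for this loss of ethyne. The bridging oxygen stays bonded to C2 and C4 from reactant to furan. For acetonitrile, the conductor-like model raises the barrier by 0.6 kcal/mol; SMD raises it by 1.6 kcal/mol. For toluene, the conductor-like model raises the barrier by 0.3 kcal/mol; SMD raises it by 1.6 kcal/mol: the first counts as about the same as in the gas phase. Between the two solvents in the conductor-like model the barrier differs by 0.3 kcal/mol, which counts as about the same. The dioxolane ring on C9 comes through the step as drawn, with all its bonds intact. By charge is meant the IAO charge. The labelled atoms are the six carbons C2, C4, C5, C6, C7 and C9, and at them C2-C7 and C4-C5 break, and C2-C9, C6-C4, C5-C7 and C9-C6 change their bond order. The labelled atoms bear about as much charge, whatever its sign, at the transition state as at the reactant end of the path. Of every 100 steps computed alike whose labelled atoms bear about as much charge, signs aside, at the transition state, acetonitrile in the conductor-like model lowers the barrier in 51, leaves it about the same in 33 and raises it in 16: this step is one of the 16 with the higher barrier; in SMD acetonitrile raises this step's barrier.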